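Notes to self on one step: `Fc1ccc([C:7]#[N+:2][CH2-:9])cc1.CC[C:3]#[CH:5]>>CC[C:3]1=[CH:5][C:7](c2ccc(F)cc2)=[N:2][CH2:9]1`. On seeing the structures the forecaster thought that the carbanion-like carbon C9 would carry most of the negative charge and be strongly nucleophilic.

Before going on, read the drawing. C7 sits between the fluorophenyl ring and N2, and N2 is bound to C9. In the alkyne, C5 carries the hydrogen and C3 carries the ethyl group. C7-C5 and C9-C3 are the two bonds that form. The product ring has five atoms, one of them nitrogen. In the product C5-C3 is drawn as a double bond, C7 is double-bonded to N2, and C9 is a methylene group bound to N2 and C3.

The step drawn here, read from left to right, is a 1,3-dipolar cycloaddition of a nitrile ylide to an alkyne. Partner A is `[CH2-:9][N+:2]#[C:7]c1ccc(F)cc1`, which bears N2, C7 and C9, and partner B is `[CH:5]#[C:3]CC`, which bears C3 and C5.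

Back to the forecast. The forecaster reasoned that partner A would be a highly reactive dipole. The fluorophenyl group on C7 should stabilise it a little, and that should slightly raise the barrier. The forecaster judged that partner B would be a modest electron acceptor. The ethyl group on C3 should be a weak donor, and it should also add some contact at the carbon that C9 must reach. The forecaster concluded that neither effect would be large, so it expected a low barrier above the complex. A strongly exothermic change should push the saddle point toward the reactant side, so the forecaster expected an early transition state with both new bonds still long. The forecaster reasoned that the ylide carbon would lead the attack. C9-C3 should therefore be the shorter of the two bonds at the saddle, and C7-C5 should stay the longer one.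

Now the calculation. Before any energy, a convention for these notes: unless the sentence names something else, read every energy as electronic energy with zero-point energy at ωB97M-V/def2-TZVP on geometries from B3LYP-D3(BJ)/def2-SVP in the gas phase and every barrier as measured from the complex of the two partners.

What does the climb to the saddle cost? The 10.0 kcal/mol of electronic energy to distort partner A, the 6.7 kcal/mol of electronic energy to distort partner B and the electronic interaction energy of -9.6 kcal/mol between them add up to the barrier of 7.1 kcal/mol in electronic energy above the separated molecules at B3LYP-D3(BJ)/def2-SVP in the gas phase. Of those two costs, the electronic distortion energy of partner A at B3LYP-D3(BJ)/def2-SVP in the gas phase, 10.0 kcal/mol, is larger than that of partner B, 6.7 kcal/mol.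

Now the barrier proper. The calculation gives a barrier that comes to 13.0 kcal/mol above the complex of the two partners, in electronic energy with zero-point energy at ωB97M-V/def2-TZVP//B3LYP-D3(BJ)/def2-SVP in the gas phase. The blind forecast of 8.0 kcal/mol for the barrier in electronic energy with zero-point energy above the complex of the two partners at ωB97M-V/def2-TZVP//B3LYP-D3(BJ)/def2-SVP in the gas phase came out 5.0 kcal/mol too low.

For the full step there is a reaction energy that comes to -88.0 kcal/mol between the minima at the two ends of the path, in electronic energy with zero-point energy at ωB97M-V/def2-TZVP//B3LYP-D3(BJ)/def2-SVP in the gas phase.

On to the geometry of the new bonds. The optimised saddle structure has C7-C5 at 2.46 Å at the transition state. The forecast of 2.55 Å for C7-C5 came out 0.09 Å too long, which counts as a hit. For scale there is C7-C5 at 1.48 Å at the product end of the path.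

The second new bond comes next, and the same structure has C9-C3 at 2.49 Å at the transition state. The forecast of 2.25 Å for C9-C3 came out 0.24 Å too short. Its yardstick is C9-C3 at 1.51 Å at the product end of the path.

How far have the bonds come at the saddle? A note on terms: by bond order is meant the Wiberg bond order in the IAO basis, by charge the IAO charge, at B3LYP-D3(BJ)/def2-SVP. Between the partners the computed structure holds C7-C5 with a bond order of 0.21 at the transition state and C9-C3 with a bond order of 0.20. Within the partners it holds C5-C3 with a bond order of 2.65 and C9-N2 with a bond order of 1.47. Charge moves across as well: partner A has given up 0.10 e of charge at the transition state, and partner B has taken up 0.10 e of charge at the transition state.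

Then the progress figures. The two forming bonds have made 19% of their change in bond order on average at the transition state. C9-C3 and C7-C5 are about equally far along at the transition state. Along the path the bonds change in one stage.

On where the saddle sits along the path, the blind forecast that the transition state would be early holds: this is an early transition state.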